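`C[O:3][CH:2](O)[CH2:9][N:7](C)O`

Notes to self on one rearrangement step. As drawn, C2 carries a hydroxyl group and the methoxy oxygen O3. Its neighbour C9 is a methylene carbon bound to N7, and N7 carries a methyl group and a hydroxyl group. The reaction: `C[O:3][CH:2](O)[CH2:9][N:7](C)O>>C[O:3][CH2:9][CH:2](O)[N:7](C)O`. C2-N7 forms, C9-O3 forms, C2-O3 breaks, C9-N7 breaks. The methoxy oxygen and the nitrogen trade carbons, and C2, O3, C9 and N7 form a ring of four atoms at the transition state.

The forecaster reasoned that a four-centre exchange of two sigma bonds on a saturated skeleton would be intrinsically expensive. It expected the substituents to soften that cost and the barrier to stay very high. It reasoned that the lone pair of the hydroxyl oxygen would stabilise positive character on C2. The forecaster concluded that C2-O3 should stretch first and should change earlier than C9-O3. It expected N7 to swing toward C2 as C2-O3 lengthened. O3 would then migrate onto C9 with rupture of C9-N7. The forecaster inferred a path in two stages from that sequence. It judged reactant and product to be roughly comparable in stability, and it expected a central transition state.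

Now the path. What follows is electronic energy at B3LYP-D3(BJ)/def2-SVP in the gas phase wherever nothing else is named, with each barrier counted from the minimum at the reactant end of the path. By bond order is meant the Wiberg bond order in the IAO basis. The bonds to watch are C2-O3 and C9-N7: 1% into the stretch of the path in which the bonds change, the electronic energy at B3LYP-D3(BJ)/def2-SVP in the gas phase stands at 21.9 kcal/mol above the minimum at the reactant end of the path; C2-N7 is 2.56 Å long (bond order 0.03), C9-O3 is 2.31 Å long (0.03), C2-O3 is 1.68 Å long (0.77), C9-N7 is 1.51 Å long (0.97).

Where does the transition state lie? The transition state comes at 46% of the stretch of the path in which the bonds change. How far have the bonds come there? The blind forecast that the transition state would be central holds: judged by how far the bond changes have come at the transition state, 51% on average (under 40% early, over 60% late), the transition state is central; the per cent of the stretch says where it lies on the way, which is another measure.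

How high is that transition state? Here the calculation finds a 94.4 kcal/mol barrier in electronic energy above the minimum at the reactant end of the path at ωB97M-V/def2-TZVP//B3LYP-D3(BJ)/def2-SVP in the gas phase. Next comes an 86.2 kcal/mol barrier in electronic energy above the minimum at the reactant end of the path at B3LYP-D3(BJ)/def2-SVP in the gas phase. The blind forecast of 58.0 kcal/mol for the barrier in electronic energy above the minimum at the reactant end of the path at B3LYP-D3(BJ)/def2-SVP in the gas phase came out 28.2 kcal/mol too low.

Do the bonds change together or one after the other? The blind forecast that the path would run in two stages does not hold: the path runs in one stage. The sequence at O3: the forecast that C2-O3 would change before C9-O3 along the path holds: along the path C2-O3 changes before C9-O3. C2-O3 reaches half of its change at 31% of the stretch of the path in which the bonds change, and C9-O3 reaches half of its change at 48% of that stretch. On the nitrogen side, C9-N7 reaches half of its change at 38% of that stretch, and C2-N7 reaches half of its change at 69% of that stretch. Along the path C9-N7 changes before C2-N7. The forecast that N7 would swing toward C2 before O3 migrated and C9-N7 broke does not hold: C2-N7 changes last.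

C2-N7 is the bond to read next: 49% into the stretch of the path in which the bonds change, the electronic energy at B3LYP-D3(BJ)/def2-SVP in the gas phase stands at 85.6 kcal/mol above the minimum at the reactant end of the path; C2-N7 is 2.43 Å long (bond order 0.21), C9-O3 is 1.77 Å long (0.53), C2-O3 is 2.08 Å long (0.23), C9-N7 is 2.15 Å long (0.26). At 49% of that stretch the path is not yet at its end: the energy there lies 84.6 kcal/mol above the minimum at the product end of the path. The step comes with a 1.0 kcal/mol reaction energy in electronic energy between the minima at the two ends of the path at B3LYP-D3(BJ)/def2-SVP in the gas phase.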